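Both reactions pass two hydrogens from one alcohol to a ketone, as drawn for the propyl member: `FC(F)[CH2:4][OH:6].CCCC[C:7](C)=[O:3]>>FC(F)[CH:4]=[O:6].CCCC[C@H:7](C)[OH:3]`. The alcohol `[OH:6][CH2:4]C(F)F` is common to both, and so is the bond change at the reacting atoms. H4-C4 and O6-H6 break, while H4-C7 and H6-O3 form; C4-O6 rises to a double bond and C7-O3 drops to a single bond.

The ketones differ in one group. In `CCCC[C:7](C)=[O:3]` a propyl group stands on the methylene carbon joined to C7, and in `CC(=O)CC1OCCO1` a 1,3-dioxolan-2-yl group stands at that position. The propyl group is a chain of three carbons; the 1,3-dioxolan-2-yl group is a five-membered ring with two oxygen atoms, joined through the carbon between them. The exchanged group thus sits one carbon beyond a reacting atom, on an atom that keeps all its bonds. What does this exchange do to the barrier, and what happens at each bond of the transition state?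

For the energies, unless the sentence names something else, read every energy as electronic energy at ωB97M-V/def2-TZVP on geometries from B3LYP-D3(BJ)/def2-SVP in the gas phase and every barrier as measured from the separated molecules. In the calculation, from the 1,3-dioxolan-2-yl member to the propyl member the barrier in electronic energy above the separated molecules at ωB97M-V/def2-TZVP//B3LYP-D3(BJ)/def2-SVP in the gas phase goes up by 1.7 kcal/mol, from 33.3 kcal/mol to 35.0 kcal/mol.

For the transition states, by bond order is meant the Wiberg bond order in the IAO basis, at B3LYP-D3(BJ)/def2-SVP. The methylene carbon bearing the group is attached to C7, and C7 is where H4 arrives. How far has H4 moved on its way from C4 to C7 in each member? H4-C4 and H4-C7 are about equally far along at the transition state of the propyl member, and H4-C4 and H4-C7 are about equally far along at the transition state of the 1,3-dioxolan-2-yl member.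

O3 is attached to C7, and H6 arrives there from O6. What does this second transfer look like? At the transition state of the propyl member, H6-O3 and O6-H6 are about equally far along, and O6-H6 and H6-O3 are about equally far along at the transition state of the 1,3-dioxolan-2-yl member.

Now the two structures side by side: the two members are about the same in the H4-C7 distance, the H6-O3 distance, the H4-C4 distance, the O6-H6 distance, the mean share of their change in bond order that the four forming and breaking bonds have made and the synchronicity, all at the transition state. Where does the saddle point stand on the path? In the calculation, the transition state is central in both members.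

The step ends in the aldehyde `O=CC(F)F` and an alcohol, `CCCC[C@H](C)O` or `C[C@@H](O)CC1OCCO1`. For these two ends, the reaction energy in electronic energy between the separate, relaxed molecules of the two sides at ωB97M-V/def2-TZVP//B3LYP-D3(BJ)/def2-SVP in the gas phase for the 1,3-dioxolan-2-yl member, 10.4 kcal/mol, is lower than that for the propyl member, 13.4 kcal/mol.

The pair also has a second set of barriers: the barrier in electronic energy above the separated molecules at B3LYP-D3(BJ)/def2-SVP in the gas phase for the 1,3-dioxolan-2-yl member, 22.5 kcal/mol, is lower than that for the propyl member, 25.1 kcal/mol.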